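The groups around the reacting atoms can be read straight off the drawing: `O=[N+]([O-])c1ccc(/[CH:5]=[CH:6]\[CH2:4][O:2][CH:9]=[CH2:3])cc1>>O=[N+]([O-])c1ccc([C@@H:5]([CH2:3][CH:9]=[O:2])[CH:6]=[CH2:4])cc1`. C5 carries a para-nitrophenyl ring and is doubly bonded to C6, and the ring and C4 sit cis across that double bond. C4 is a methylene joined to O2. O2 carries the vinyl group, made of C9 and its bare terminal methylene C3. In the product, C5 holds the ring, C3 and C6, C6 and C4 make a new terminal vinyl group, and C9 is an aldehyde carbon.

As drawn, from left to right, this step is a Claisen-type [3,3]-sigmatropic rearrangement of an allyl vinyl or allyl aryl ether, sulfide or amine.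

C3-C5 forms and O2-C4 breaks. C9-O2 rises to a double bond and C4-C6 rises to a double bond. C3-C9 drops to a single bond and C6-C5 drops to a single bond. At the transition state the six reacting atoms form a ring in a boat shape.

The forecaster expected the boat to cost energy over the chair. It reasoned that the cis aryl group should bring the boat closer to the chair. The forecaster reasoned that the para-nitrophenyl group should lower the barrier a little by stabilising partial radical or negative character at C5. It expected no extra help from the unsubstituted vinyl end. The forecaster reasoned that swapping a carbon-oxygen single bond and a carbon-carbon double bond for a carbon-carbon single bond and a carbonyl should release energy. It expected the lost conjugation between the ring and the double bond to take some of that back.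

For the numbers that follow, energies are given in electronic energy at ωB97M-V/def2-TZVP//B3LYP-D3(BJ)/def2-SVP in the gas phase and a barrier is counted from the reactant at its lowest located minimum, unless something else is named. The bare electronic energy shows a barrier that comes to 41.1 kcal/mol above the reactant at its lowest located minimum, in electronic energy at ωB97M-V/def2-TZVP//B3LYP-D3(BJ)/def2-SVP in the gas phase. Concerning the height of this saddle point, the blind forecast of 29.0 kcal/mol for the barrier in electronic energy above the reactant at its lowest located minimum at ωB97M-V/def2-TZVP//B3LYP-D3(BJ)/def2-SVP in the gas phase came out 12.1 kcal/mol too low.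

Even at rest a molecule keeps vibrating, and the energy of that unavoidable motion is its zero-point energy. With that term in place we have a barrier that comes to 39.0 kcal/mol above the reactant at its lowest located minimum, in electronic energy with zero-point energy at ωB97M-V/def2-TZVP//B3LYP-D3(BJ)/def2-SVP in the gas phase. Moving on to enthalpy gives a barrier that comes to 38.8 kcal/mol above the reactant at its lowest located minimum, in enthalpy at ωB97M-V/def2-TZVP//B3LYP-D3(BJ)/def2-SVP in the gas phase. Free energy then stands as a barrier that comes to 39.7 kcal/mol above the reactant at its lowest located minimum, in free energy (harmonic, 1 atm) at ωB97M-V/def2-TZVP//B3LYP-D3(BJ)/def2-SVP in the gas phase. Handling the low modes separately leaves us with a barrier that comes to 39.4 kcal/mol above the reactant at its lowest located minimum, in free energy (low modes after Grimme, 1 atm) at ωB97M-V/def2-TZVP//B3LYP-D3(BJ)/def2-SVP in the gas phase. Switching the standard state gives a barrier that comes to 39.7 kcal/mol above the reactant at its lowest located minimum, in free energy (harmonic, 1 M) at ωB97M-V/def2-TZVP//B3LYP-D3(BJ)/def2-SVP in the gas phase on the harmonic route. The low-mode route gives a barrier that comes to 39.4 kcal/mol above the reactant at its lowest located minimum, in free energy (low modes after Grimme, 1 M) at ωB97M-V/def2-TZVP//B3LYP-D3(BJ)/def2-SVP in the gas phase.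

Where does the count begin? The path itself begins in a minimum of its own, and from there we have a barrier that comes to 40.6 kcal/mol above the minimum at the reactant end of the path, in electronic energy at ωB97M-V/def2-TZVP//B3LYP-D3(BJ)/def2-SVP in the gas phase.

That leaves where the step leads. The path shows a -15.2 kcal/mol reaction energy between the minima at the two ends of the path, in electronic energy at ωB97M-V/def2-TZVP//B3LYP-D3(BJ)/def2-SVP in the gas phase. The step delivers a -12.9 kcal/mol reaction energy between the minima at the two ends of the path, in electronic energy at B3LYP-D3(BJ)/def2-SVP in the gas phase. The calculation finds a -16.0 kcal/mol reaction energy between the reactant and the product, each at its lowest located minimum, in electronic energy at ωB97M-V/def2-TZVP//B3LYP-D3(BJ)/def2-SVP in the gas phase. On the overall energy, the blind forecast of -15.0 kcal/mol for the reaction energy in electronic energy between the reactant and the product, each at its lowest located minimum at ωB97M-V/def2-TZVP//B3LYP-D3(BJ)/def2-SVP in the gas phase came out 1.0 kcal/mol too high, which counts as a hit.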